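`[H]/N=[C:5](\[NH:1][NH:6][NH2:4])[CH3:2]>>[CH4:2].N=[C:5]=[NH:1].[H]/[N:4]=[N:6]/[H]`

Of the carbon of the methyl group, the nitrogen atoms of the chain and the hydrogen at the chain's far end, whose charge changes most toward the negative side on the way to the transition state?

As drawn, an amidine bears a methyl group and a chain of three nitrogen atoms on its central carbon. It falls apart into methane, a carbodiimide and a diazene. C2-H4 forms, while N4-H4, N6-N1 and C2-C5 break. The reacting atoms form a ring of six atoms at the transition state. In the calculation, the product end of the path is one complex in which the product molecules lie side by side.

The IAO charges on the named atoms, at B3LYP-D3(BJ)/def2-SVP, in e, each at the reactant end of the path, at the transition state and at the product end: H4 0.21, 0.23, 0.12; N4 -0.45, -0.25, -0.22; N6 -0.22, -0.21, -0.24; N1 -0.27, -0.44, -0.47; C5 0.25, 0.30, 0.34; C2 -0.41, -0.59, -0.54.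

C2 is the carbon of the methyl group, and N1 is the chain nitrogen bonded to the amidine carbon; on the way to the transition state C2 and N1 have become more negative by 0.18 e and 0.17 e: the two largest such shifts among the named atoms.

N4 is the terminal nitrogen of the chain, the one that holds the migrating hydrogen H4; on the way to the transition state N4 has become more positive by 0.20 e: the largest such shift among the named atoms.

Once more in the order reactant end of the path, transition state, product end, the bonds that change have these Wiberg orders (IAO basis, at B3LYP-D3(BJ)/def2-SVP): C2-H4 0.00, 0.26, 0.98; N4-H4 0.92, 0.64, 0.00; N6-N1 1.02, 0.34, 0.04; C2-C5 1.00, 0.38, 0.00; N6-N4 1.03, 1.53, 2.03; C5-N1 1.12, 1.63, 1.99.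

N6-N1 joins the middle nitrogen of the chain to the nitrogen on the amidine carbon, and C2-H4 joins the methyl carbon to the hydrogen that comes from the chain's end; at the transition state N6-N1, which breaks, has gone through 69% of its change in bond order, the most among the bonds that form or break, and C2-H4, which forms, through 26%, the least.

Over the bonds that form or break (C2-H4, N4-H4, N6-N1 and C2-C5), and not over those that only change their order, the synchronicity at the transition state comes to 0.74; at 1 all of them would have gone through the same share of their change in bond order.

Added up over the changing bonds that end at one atom, the Wiberg orders at the reactant end of the path, at the transition state and at the product end come to: C2 (C2-H4 and C2-C5): 1.00, 0.64, 0.98, lowest at the transition state; N1 (N6-N1 and C5-N1): 2.14, 1.97, 2.03, at the transition state neither lowest nor highest by as much as 0.10; N4 (N4-H4 and N6-N4): 1.95, 2.17, 2.03, highest at the transition state.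

For the fragmentation of the amidine through this ring of six atoms, the calculation finds a barrier in electronic energy above the minimum at the reactant end of the path at ωB97M-V/def2-TZVP//B3LYP-D3(BJ)/def2-SVP in the gas phase that comes to 99.2 kcal/mol.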